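The forecaster could see the structures, the bonds that change, the level and the medium. It could see no number of the calculation: no energy, no length, no bond order.

The drawn step, with labels on the reacting atoms, runs `Clc1ccc([N:2]=[N+:8]=[N-:6])cc1.CC(=O)[C:3](C)=[CH2:9]>>CC(=O)[C@@:3]1(C)[N:6]=[N:8][N:2](c2ccc(Cl)cc2)[CH2:9]1`.

The step drawn here, read from left to right, is a 1,3-dipolar cycloaddition of an azide to an alkene.

Partner A is `[N-:6]=[N+:8]=[N:2]c1ccc(Cl)cc1`, which bears N2, N6 and N8, and partner B is `[CH2:9]=[C:3](C)C(C)=O`, which bears C3 and C9.

The drawing settles the connections. N2 carries the chlorophenyl ring, and N6 is the terminal nitrogen at the far end of the azide chain, with N8 between them. In partner B, C9 is the methylene end of the double bond. C3 is its inner carbon, and it carries a methyl group and an acetyl group. Two bonds form, N2-C9 and N6-C3, and a ring of five atoms closes. C9-C3 and N2-N8 each drop to a single bond.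

How close would the two new bonds come at the transition state? The forecaster reasoned that the methyl and acetyl groups on C3 would keep N6 at a distance. It thought that conjugation with the ketone would polarise the alkene. N2 was expected to reach the exposed methylene carbon C9 at a noticeably shorter contact, with N6-C3 clearly the longer of the two.

How high would the barrier stand, and where on the path would the transition state lie? The forecaster assumed that neither partner was strongly activated. From that it inferred a figure for the barrier above the complex of the two partners. The forecaster pictured the two bonds forming unevenly, and it judged the transition state central on average.

What does the calculation find on the way from the complex to the ring? The path has a single stage, and its saddle point has a single imaginary frequency of 369i cm-1.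

Take the contact at the methylene end. The optimised structure has N2-C9 at 2.08 Å at the transition state. The forecast of 2.10 Å for N2-C9 is 0.02 Å longer than the calculated value and counts as a hit.

Now the substituted carbon, which carries the methyl and acetyl groups. Here the computed geometry has N6-C3 at 2.24 Å. The forecast of 2.45 Å for N6-C3 is 0.21 Å longer than the calculated value.

Where do these two bonds end up? In the finished ring the calculation has N2-C9 at 1.46 Å at the product end of the path and N6-C3 at 1.50 Å.

The bonding at the saddle point comes next, and by bond order is meant the Wiberg bond order in the IAO basis, by charge the IAO charge, at B3LYP-D3(BJ)/def2-SVP. The two new contacts carry a bond order of 0.36 for N2-C9 at the transition state and a bond order of 0.29 for N6-C3. Inside the partners the calculation has a bond order of 1.39 for N2-N8, a bond order of 2.12 for N6-N8 and a bond order of 1.48 for C9-C3.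

How far along does that put each new bond? N2-C9 stands at 38% of its change in bond order, and N6-C3 stands at 31% of its change in bond order. On average the two forming bonds stand at 34% of their change in bond order, alongside a synchronicity of 0.90 at the transition state. The blind forecast that the transition state would be central does not hold: this is an early transition state.

What does it cost to bring the two molecules into that geometry? Unless something else is named, barriers are counted from the complex of the two partners and given in electronic energy, in the gas phase, at ωB97M-V/def2-TZVP//B3LYP-D3(BJ)/def2-SVP. Each partner has to change shape on the way to the saddle point. The electronic distortion energy of partner B at B3LYP-D3(BJ)/def2-SVP in the gas phase, 8.0 kcal/mol, is smaller than that of partner A, 19.9 kcal/mol. Against that cost stands an electronic interaction energy of -16.2 kcal/mol between the two distorted partners at the transition state at B3LYP-D3(BJ)/def2-SVP in the gas phase. The 19.9 kcal/mol of electronic energy to distort partner A, the 8.0 kcal/mol of electronic energy to distort partner B and the electronic interaction energy of -16.2 kcal/mol between them add up to the barrier of 11.7 kcal/mol in electronic energy above the separated molecules at B3LYP-D3(BJ)/def2-SVP in the gas phase.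

What of the frontier orbitals of the two partners? The gap from the HOMO of partner B to the LUMO of partner A at B3LYP-D3(BJ)/def2-SVP, 5.5 eV, is larger than the gap from the HOMO of partner A to the LUMO of partner B at B3LYP-D3(BJ)/def2-SVP, 4.9 eV.

And where does the path end? It arrives at the ring `CC(=O)[C@]1(C)CN(c2ccc(Cl)cc2)N=N1`, with a -25.7 kcal/mol reaction energy at ωB97M-V/def2-TZVP//B3LYP-D3(BJ)/def2-SVP in the gas phase, in electronic energy, between the minima at the two ends of the path.

That leaves the height of the saddle point seen from the complex of the two partners. The calculation arrives at a 22.4 kcal/mol barrier at ωB97M-V/def2-TZVP//B3LYP-D3(BJ)/def2-SVP in the gas phase, in electronic energy, above the complex of the two partners. The blind forecast of 21.5 kcal/mol for the barrier in electronic energy above the complex of the two partners at ωB97M-V/def2-TZVP//B3LYP-D3(BJ)/def2-SVP in the gas phase lies 0.9 kcal/mol under the calculated value and counts as a hit.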